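Let me lay the step out: `COC(OC)[C@:3]12[CH:1]=[CH:11][C@H:10]([CH:6]=[CH:5]1)[CH2:4][CH2:7]2>>COC(OC)[c:3]1[cH:1][cH:11][cH:10][cH:6][cH:5]1.[CH2:4]=[CH2:7]`. Two bonds have to break, C3-C7 and C10-C4. No new bond joins separate atoms. C4-C7 is already there, and it rises to a double bond. C3-C1, C3-C5, C11-C10 and C10-C6 each gain double-bond character. C1-C11 and C6-C5 are the two double bonds drawn in the reactant.

I check the connections once more. C3 carries the dimethoxymethyl group and C10 carries a hydrogen. They are the two bridgeheads. Three bridges join them: C1 and C11, C5 and C6, C4 and C7. The ring of the product has six carbons, and the dimethoxymethyl group stays on it. The saturated bridge leaves as `C=C`.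

The step drawn here, read from left to right, is a retro-Diels-Alder loss of an alkene from a bicyclooctadiene to an arene.

Now the open questions. How much energy does the climb to the saddle point take? Does that number change with the point I count from? Does it change with the level of theory, or with the medium? I take them in that order.

I need a convention now. Barriers are counted from the reactant at its lowest located minimum; unless something else is named they are given in electronic energy, in the gas phase, at ωB97M-V/def2-TZVP//B3LYP-D3(BJ)/def2-SVP. The calculation gives a 34.8 kcal/mol barrier in electronic energy above the reactant at its lowest located minimum at ωB97M-V/def2-TZVP//B3LYP-D3(BJ)/def2-SVP in the gas phase.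

Now the zero. This path starts from a single molecule. The minimum at the reactant end of the path is a starting point of its own. Counting from it, I write down a 34.8 kcal/mol barrier in electronic energy above the minimum at the reactant end of the path at ωB97M-V/def2-TZVP//B3LYP-D3(BJ)/def2-SVP in the gas phase.

Next, the level. I keep the geometries and change the method for the energy. The barrier in electronic energy above the reactant at its lowest located minimum in the gas phase, always with the saddle point and the minima on both sides as optimised at B3LYP-D3(BJ)/def2-SVP, comes to 28.1 kcal/mol at B3LYP-D3(BJ)/def2-SVP, 35.0 kcal/mol at ωB97X-D/6-311+G(d,p), 34.6 kcal/mol at ωB97X-D/def2-TZVP and 34.8 kcal/mol at ωB97M-V/def2-TZVP. I take the shifts one at a time. In electronic energy in the gas phase, the change from B3LYP-D3(BJ)/def2-SVP to ωB97X-D/6-311+G(d,p)//B3LYP-D3(BJ)/def2-SVP raises the barrier, counted from the reactant at its lowest located minimum, by 6.9 kcal/mol. In electronic energy in the gas phase, the change from B3LYP-D3(BJ)/def2-SVP to ωB97X-D/def2-TZVP//B3LYP-D3(BJ)/def2-SVP raises the barrier, counted from the reactant at its lowest located minimum, by 6.6 kcal/mol.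

Last, the medium. I go through the continuum models one by one. Going from the gas phase to a conductor-like polarizable continuum model of acetonitrile at B3LYP-D3(BJ)/def2-SVP, in electronic energy, moves the barrier, counted from the reactant at its lowest located minimum, by 0.3 kcal/mol, which counts as about the same. Going from the gas phase to the SMD (solvation model based on density) continuum model of acetonitrile at B3LYP-D3(BJ)/def2-SVP, in electronic energy, moves the barrier, counted from the reactant at its lowest located minimum, by 0.2 kcal/mol, which counts as about the same. Then I change the solvent. Going from the gas phase to a conductor-like polarizable continuum model of toluene at B3LYP-D3(BJ)/def2-SVP, in electronic energy, moves the barrier, counted from the reactant at its lowest located minimum, by 0.2 kcal/mol, which counts as about the same. Going from the gas phase to the SMD (solvation model based on density) continuum model of toluene at B3LYP-D3(BJ)/def2-SVP, in electronic energy, moves the barrier, counted from the reactant at its lowest located minimum, by 0.4 kcal/mol, which counts as about the same.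

Where does the step lead? The path ends with a -8.7 kcal/mol reaction energy in electronic energy between the minima at the two ends of the path at B3LYP-D3(BJ)/def2-SVP in the gas phase. I also have a -3.1 kcal/mol reaction energy in electronic energy between the minima at the two ends of the path at ωB97M-V/def2-TZVP//B3LYP-D3(BJ)/def2-SVP in the gas phase.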